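Notes to self on this rearrangement. Bonds to make and break in `c1coc(/[CH:6]=[CH:4]/[CH2:2][O:9][C:1]#[N:7])c1>>c1coc([C@H:6]([N:7]=[C:1]=[O:9])[CH:4]=[CH2:2])c1`: N7-C6 forms and O9-C2 breaks. That is the whole count, one new bond and one lost, and no atom comes in or goes out, so the product is an isomer of the reactant.

Reading the reactant `[N:7]#[C:1][O:9][CH2:2]/[CH:4]=[CH:6]/c1ccco1` along the chain: the furan ring, five atoms, carries C6 on the carbon next to its ring oxygen. C6 is double-bonded to C4, drawn trans. C4 joins the methylene carbon C2, C2 holds O9, and O9 holds the cyano carbon C1, which is triple-bonded to N7. So this is an allyl cyanate with the furan ring on the allyl end opposite C2.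

Now the product `[CH2:2]=[CH:4][C@@H:6]([N:7]=[C:1]=[O:9])c1ccco1`. C6 carries the furan ring, a hydrogen, C4 and N7. Those are four different groups, so C6 is a stereocentre, drawn as a single enantiomer. C4 and C2 make a terminal vinyl group, and N7, C1 and O9 make an isocyanate group.

The other four bonds come from valence bookkeeping. C6 takes on N7, and C4-C6 drops to a single bond. C2 is cut from O9, and C2-C4 rises to a double bond. At the other end of the chain, N7-C1 drops to a double bond and C1-O9 rises to a double bond. Nothing in the furan ring changes. All of this happens in the same step, and at the saddle point the reacting atoms form a ring of six atoms: C6, C4, C2, O9, C1 and N7.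

How high is the barrier for that reshuffle?

Each number in a solvent rests on single points at the gas-phase geometries, in electronic energy at B3LYP-D3(BJ)/def2-SVP, and is set against the gas phase; the barrier is counted from the minimum at the reactant end of the path; up to 0.5 kcal/mol counts as about the same.

The calculation finds a barrier of 12.1 kcal/mol in the gas phase for this step.

For acetonitrile, the conductor-like model lowers the barrier by 3.1 kcal/mol; SMD lowers it by 3.2 kcal/mol.

For toluene, the conductor-like model lowers the barrier by 1.5 kcal/mol; SMD lowers it by 1.5 kcal/mol.

Of the two solvents in the conductor-like model, acetonitrile gives the lower barrier, by 1.6 kcal/mol.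

Charges are IAO charges.

The labelled atoms as drawn are the chain carbons C2, C4 and C6, the cyano carbon C1, its nitrogen N7 and the oxygen O9: at them N7-C6 forms, O9-C2 breaks, C1-O9 and C2-C4 rise to double bonds, N7-C1 drops to a double bond and C4-C6 drops to a single bond.

The labelled atoms bear 0.25 e more charge, whatever its sign, at the transition state than at the reactant end of the path.

In every 100 steps computed alike whose labelled atoms bear over 0.10 e more charge, signs aside, at the transition state, acetonitrile in the conductor-like model lowers the barrier in 64, raises it in 15 and leaves it about the same in 21: this step belongs to the 64 with the lower barrier; in SMD acetonitrile lowers this step's barrier.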